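`C[N:2]=[N+:6]=[N-:4].CC(=O)[C:5]#[CH:9]`

A sceptic starts by asking which atoms are in play: at the saddle point the ring of atoms in which the bonds change has five members, N2, N6, N4, C5 and C9, in `C[N:2]=[N+:6]=[N-:4].CC(=O)[C:5]#[CH:9]>>CC(=O)[c:5]1[n:4][n:6][n:2](C)[cH:9]1`. As drawn, from left to right, this step is a 1,3-dipolar cycloaddition of an azide to an alkyne. What can be read off the drawing? The methyl group stands on N2, N6 stands between N2 and N4, the acetyl group stands on C5, and C9 carries a hydrogen. Two bonds form, N2-C9 and N4-C5.

Before any barrier is believed, one has to know where the structures come from. The saddle point and the minima on both sides were optimised at B3LYP-D3(BJ)/def2-SVP, and every other level here is a single point on those geometries. Two questions are open: how high is the barrier at each level, and how far does the number differ from level to level? One thing has to be fixed before the count begins. Here the level is B3LYP-D3(BJ)/def2-SVP in the gas phase, energies are told in electronic energy and a barrier is measured from the separated molecules, save where something else is named.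

What does B3LYP/6-31G(d) make of this saddle point? With B3LYP-D3(BJ)/def2-SVP as the reference, B3LYP/6-31G(d)//B3LYP-D3(BJ)/def2-SVP gives a barrier, counted from the separated molecules, that is 4.5 kcal/mol higher, in electronic energy in the gas phase. And M06-2X/6-31G(d), another functional on the same basis set? With B3LYP-D3(BJ)/def2-SVP as the reference, M06-2X/6-31G(d)//B3LYP-D3(BJ)/def2-SVP gives a barrier, counted from the separated molecules, that is 3.6 kcal/mol higher, in electronic energy in the gas phase. Next comes a pair, one functional on two basis sets. What does PBE0-D3(BJ)/def2-SVP do, sharing its basis set with the geometry's own level? With B3LYP-D3(BJ)/def2-SVP as the reference, PBE0-D3(BJ)/def2-SVP//B3LYP-D3(BJ)/def2-SVP moves the barrier, counted from the separated molecules, by no more than 0.6 kcal/mol, in electronic energy in the gas phase: the two values count as about the same. What of PBE0-D3(BJ)/def2-TZVP, the same functional on the other basis set? With B3LYP-D3(BJ)/def2-SVP as the reference, PBE0-D3(BJ)/def2-TZVP//B3LYP-D3(BJ)/def2-SVP gives a barrier, counted from the separated molecules, that is 2.3 kcal/mol higher, in electronic energy in the gas phase. One level remains to be checked, ωB97X-D/def2-TZVP, on that same basis set. With B3LYP-D3(BJ)/def2-SVP as the reference, ωB97X-D/def2-TZVP//B3LYP-D3(BJ)/def2-SVP gives a barrier, counted from the separated molecules, that is 7.4 kcal/mol higher, in electronic energy in the gas phase.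

Those are differences, and the open question was also the height itself. Here are the heights, in the same order of levels, with the geometry's own level at the head. On the geometries optimised at B3LYP-D3(BJ)/def2-SVP, the saddle point's and those of the minima on both sides, the barrier in electronic energy above the separated molecules in the gas phase comes to 10.4 kcal/mol at B3LYP-D3(BJ)/def2-SVP, 14.9 kcal/mol at B3LYP/6-31G(d), 14.0 kcal/mol at M06-2X/6-31G(d), 9.8 kcal/mol at PBE0-D3(BJ)/def2-SVP, 12.7 kcal/mol at PBE0-D3(BJ)/def2-TZVP and 17.8 kcal/mol at ωB97X-D/def2-TZVP.

A careful reader still has to ask what lies between the two sides of the step. The count starts from a -81.9 kcal/mol reaction energy at B3LYP-D3(BJ)/def2-SVP in the gas phase, in electronic energy, between the separate, relaxed molecules of the two sides. In the same order there stands next a -77.7 kcal/mol reaction energy at B3LYP/6-31G(d)//B3LYP-D3(BJ)/def2-SVP in the gas phase, in electronic energy, between the separate, relaxed molecules of the two sides. Then the calculation has a -87.5 kcal/mol reaction energy at M06-2X/6-31G(d)//B3LYP-D3(BJ)/def2-SVP in the gas phase, in electronic energy, between the separate, relaxed molecules of the two sides. The pair with one functional brings a -91.6 kcal/mol reaction energy at PBE0-D3(BJ)/def2-SVP//B3LYP-D3(BJ)/def2-SVP in the gas phase, in electronic energy, between the separate, relaxed molecules of the two sides, and beside it stands a -85.0 kcal/mol reaction energy at PBE0-D3(BJ)/def2-TZVP//B3LYP-D3(BJ)/def2-SVP in the gas phase, in electronic energy, between the separate, relaxed molecules of the two sides. The count closes with a -80.8 kcal/mol reaction energy at ωB97X-D/def2-TZVP//B3LYP-D3(BJ)/def2-SVP in the gas phase, in electronic energy, between the separate, relaxed molecules of the two sides.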